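`C[C:10](=[O:7])[CH:3]=[C:5]=[O:6].Clc1cccc([C:9]#[CH:1])c1>>C[c:10]1[o:7][cH:1][c:9](-c2cccc(Cl)c2)[c:5](=[O:6])[cH:3]1`

`C[C:10](=[O:7])[CH:3]=[C:5]=[O:6].FC(F)(F)[C:9]#[CH:1]>>C[c:10]1[o:7][cH:1][c:9](C(F)(F)F)[c:5](=[O:6])[cH:3]1`

The two reactions drawn here belong to one class: read from left to right, each is a [4+2] cycloaddition of an alpha-oxoketene with an alkyne to a 4H-pyran-4-one.

The 3-chlorophenyl member and the trifluoromethyl member share one alpha-oxoketene. In it, the carbonyl carbon C10 carries a methyl group and O7 and is joined to C3, and C3 is doubly bonded to the ketene carbon C5, which carries O6. The four atoms O7, C10, C3 and C5 enter the new ring. The other molecule in each reaction is a terminal alkyne, with hydrogen on C1 and the varied group on C9. Two bonds form, O7-C1 and C5-C9, and none breaks. They close a six-membered ring of O7, C1, C9, C5, C3 and C10. In the drawn product, O7-C10 drops to a single bond, C10-C3 rises to a double bond, C3-C5 drops to a single bond, and the triple bond C1-C9 becomes a double bond. O6 stands outside the ring as the carbonyl oxygen on C5.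

The one change lies on C9. In the 3-chlorophenyl member, this atom bears a benzene ring through one ring carbon, with chlorine meta to that carbon. In the trifluoromethyl member, it bears one carbon with three fluorines. Either group sits directly on a reacting atom, the one that receives the new bond to C5. Each product is a pyranone with the methyl group on C10, hydrogen on C1 and the varied group on C9, next to the carbonyl carbon C5: `Cc1cc(=O)c(-c2cccc(Cl)c2)co1` from the 3-chlorophenyl member and `Cc1cc(=O)c(C(F)(F)F)co1` from the trifluoromethyl member.

A barrier means, for both members, the height above the separated molecules; all barriers here are electronic energies in the gas phase; the energies at both levels rest on the geometries optimised at B3LYP-D3(BJ)/def2-SVP; at 1.0 kcal/mol or less a gap counts as too close to call.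

The 3-chlorophenyl member comes to a barrier of 26.2 kcal/mol at M06-2X/def2-TZVP, the trifluoromethyl member to one of 22.7 kcal/mol; the trifluoromethyl member's is the lower by 3.5 kcal/mol.

At ωB97M-V/def2-TZVP, the 3-chlorophenyl member has a barrier of 24.7 kcal/mol and the trifluoromethyl member one of 21.4 kcal/mol, a gap of 3.3 kcal/mol with the trifluoromethyl member as the lower.

The 3-chlorophenyl member's barrier moves by -1.5 kcal/mol from M06-2X/def2-TZVP to ωB97M-V/def2-TZVP, the trifluoromethyl member's by -1.3 kcal/mol: the gap (the trifluoromethyl member's barrier less the 3-chlorophenyl member's) goes from -3.5 kcal/mol to -3.3 kcal/mol and so moves by 0.2 kcal/mol.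

With 333 pairs of 229 reactions of this class counted, barriers move by 0.9 kcal/mol in the median, gaps by 0.3 kcal/mol, each taken without its sign; in eight of ten pairs the gap moves by 0.5 kcal/mol at most; counted over the 231 pairs whose gap is called at M06-2X/def2-TZVP: the same order at ωB97M-V/def2-TZVP in 212, the other order in none, too close to call in 19; this pair is one of those counted.

For a further pair of this class, the gap at M06-2X/def2-TZVP stands for the gap at ωB97M-V/def2-TZVP, give or take 0.5 kcal/mol in eight cases of ten; the barriers themselves move at least twice as far: 0.9 kcal/mol in the median against 0.3 kcal/mol; none of these numbers says how accurate either level is.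

Worked on this pair: a move of 0.2 kcal/mol, within the 0.5 kcal/mol that eight of ten keep; the trifluoromethyl member has the lower barrier at M06-2X/def2-TZVP and at ωB97M-V/def2-TZVP alike: the order holds.

How often such an estimate holds was counted on some computed cases of the class; for further cases it may hold less often.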